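The diene `[CH2:8]=[CH:3]/[CH:1]=[CH:4]/OC(C)=O` carries an acetoxy group on C4, one end of its four-carbon chain; the other end, C8, is an unsubstituted methylene. Between them stand C1 and C3, each with one hydrogen. The alkene `[CH2:5]=[CH:7]C(=O)OC` bears a methyl ester group on C7, and its other carbon, C5, is again a plain methylene.

Which atoms meet? With labels the step is `CC(=O)O/[CH:4]=[CH:1]/[CH:3]=[CH2:8].COC(=O)[CH:7]=[CH2:5]>>COC(=O)[C@H:7]1[CH2:8][CH:3]=[CH:1][C@H:4](OC(C)=O)[CH2:5]1`. The product `COC(=O)[C@H:7]1[CH2:8][CH:3]=[CH:1][C@H:4](OC(C)=O)[CH2:5]1` shows that C8-C7 forms and C4-C5 forms. The acetoxy-bearing carbon is joined to the methylene end of the alkene, and the methylene end of the diene to the ester-bearing carbon.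

What becomes of the double bonds? C8-C3 drops to a single bond, C1-C4 drops to a single bond, and C7-C5 drops to a single bond. C3-C1 rises to a double bond. The product is a cyclohexene with the two substituents on ring carbons that are separated by C5.

What shape does the saddle point have? The reacting atoms form a ring of six atoms there, the diene is s-cis, and the approach is exo.

How are the energies counted? Throughout, the level is B3LYP-D3(BJ)/def2-SVP in the gas phase and the energies are given in electronic energy, unless something else is named; a barrier is counted from the separated molecules. The saddle point and the minima on both sides were optimised at that level, and every other level named below is a single point on those geometries.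

How high is the barrier, and by how much does the number differ when the same step is evaluated at another level? The differences are taken before the barriers themselves.

What does a change of level with the basis set kept do? In electronic energy in the gas phase, the change from B3LYP-D3(BJ)/def2-SVP to ωB97X-D/def2-SVP//B3LYP-D3(BJ)/def2-SVP raises the barrier, counted from the separated molecules, by 4.1 kcal/mol.

And the same partner with the other basis set? In electronic energy in the gas phase, the change from B3LYP-D3(BJ)/def2-SVP to ωB97X-D/def2-TZVP//B3LYP-D3(BJ)/def2-SVP raises the barrier, counted from the separated molecules, by 7.8 kcal/mol.

What of the remaining level? In electronic energy in the gas phase, the change from B3LYP-D3(BJ)/def2-SVP to ωB97M-V/def2-TZVP//B3LYP-D3(BJ)/def2-SVP raises the barrier, counted from the separated molecules, by 6.5 kcal/mol.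

Now the barriers, in the same order. The starting value is a 10.9 kcal/mol barrier in electronic energy above the separated molecules at B3LYP-D3(BJ)/def2-SVP in the gas phase.

The first single point yields a 15.1 kcal/mol barrier in electronic energy above the separated molecules at ωB97X-D/def2-SVP//B3LYP-D3(BJ)/def2-SVP in the gas phase.

The second single point comes out as an 18.7 kcal/mol barrier in electronic energy above the separated molecules at ωB97X-D/def2-TZVP//B3LYP-D3(BJ)/def2-SVP in the gas phase.

For the third, the calculation finds a 17.4 kcal/mol barrier in electronic energy above the separated molecules at ωB97M-V/def2-TZVP//B3LYP-D3(BJ)/def2-SVP in the gas phase.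

What does the step release or cost between its two sides? At the geometry's own level the answer is a reaction energy of -45.5 kcal/mol in electronic energy between the separate, relaxed molecules of the two sides at B3LYP-D3(BJ)/def2-SVP in the gas phase.

Next stands a reaction energy of -53.2 kcal/mol in electronic energy between the separate, relaxed molecules of the two sides at ωB97X-D/def2-SVP//B3LYP-D3(BJ)/def2-SVP in the gas phase.

Then comes a reaction energy of -46.2 kcal/mol in electronic energy between the separate, relaxed molecules of the two sides at ωB97X-D/def2-TZVP//B3LYP-D3(BJ)/def2-SVP in the gas phase.

The remaining single point has a reaction energy of -47.7 kcal/mol in electronic energy between the separate, relaxed molecules of the two sides at ωB97M-V/def2-TZVP//B3LYP-D3(BJ)/def2-SVP in the gas phase.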